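A: Look at the structures: `O=C(/[CH:6]=[CH:2]/c1cnc2/C(=N/Nc3ccccc3)CC[C@@H](C)n2c1=O)OCC.[cH:8]1[cH:7][cH:3]o[cH:1]1>>CCOC([C@H:6]1[C@@H:3]2O[C@@H:1]([CH:8]=[CH:7]2)[C@@H:2]1c1cnc2n(c1=O)[C@@H](CC/C2=N\Nc1ccccc1)C)=O`. The forecaster thought the furan would be a reluctant partner.
B: What did it have to go on?
A: The forecaster had the structures, the bonds that change, the method and the questions, but no number.
B: Then read the drawing for me. Which bonds are at stake?
A: Two bonds form, C2-C1 and C6-C3. C6-C2 turns into a single bond. C1-C8 and C7-C3 drop to single bonds, and C8-C7 rises to a double bond.
B: What do we call the step?
A: Read left to right, the step is a Diels-Alder reaction.
B: What was the worry about the furan?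
A: The forecaster reasoned that the reaction would cost the furan its aromatic stabilization.
B: And what did it make of the substrate?
A: The forecaster expected the ester group on C6 and the ring on C2 to lower the acceptor orbital of the alkene. It judged that this activation would work against the furan's reluctance.
B: Would the two new bonds form equally?
A: The forecaster reasoned that they would differ. It thought the ester group would be the stronger and more direct acceptor. That should make C2 the more electrophilic alkene carbon. Bonding at C2 should also let negative charge build up on C6. The forecaster thought the ring on C2 would be a poorer acceptor. It reasoned that the ring carbonyl would be poorly placed to take up charge from C2. The forecaster expected the furan carbon C1 to bond to C2 at a shorter distance. It expected a longer C6-C3 at the saddle point.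
B: Now the calculation. How high is the barrier?
A: The energies and geometries are those of OrbMol v2 (a neural network potential). The potential imitates ωB97M-V with def2-TZVPD. Energies and geometries both carry a correction from a small network trained on similar steps at the potential's target DFT level. The measure is gas-phase electronic energy, from the separate molecules. The computation gives an activation barrier of 23.7 kcal/mol. The blind guess of 15.0 kcal/mol for the barrier ended up 8.7 kcal/mol too low. The barrier is that of a single starting conformer.
B: And the balance between the two sides?
A: That comes to a -6.8 kcal/mol reaction energy between the isolated, relaxed molecules of the two sides.
B: What do the new bonds measure in the product?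
A: The optimised product has a C2-C1 distance of 1.57 Å at the product end and a C6-C3 distance of 1.56 Å at the path's product end.
B: Turn to the saddle point. What are the bond orders there?
A: GFN2-xTB provided the Wiberg bond orders and the charges. The forming bonds show C2-C1 with a bond order of 0.39 in the transition structure and C6-C3 with a bond order of 0.37. The alkene carbons have C6-C2 with a bond order of 1.37.
B: And within the furan ring?
A: There the computed structure has C1-C8 with a bond order of 1.29, C8-C7 with a bond order of 1.57 and C7-C3 with a bond order of 1.28.
B: Give me the distances, one bond at a time.
A: The saddle point has C2-C1 at 2.08 Å in the transition state. The guess of 2.07 Å for C2-C1 turned out 0.01 Å too short.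
B: And the other new bond?
A: In the same structure the calculation returns C6-C3 measuring 2.10 Å at the transition state. The forecast of 2.38 Å for C6-C3 turned out 0.28 Å too long. The carbonyl group on the alkene lies under the diene (endo), and the other approach is not told here.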